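The bonds to be made and broken can be read from the reaction as drawn, `C1CC1[C:1](C1CC1)=[S+:9][O-:2].FC(F)(F)[C:5]#[C:6]C(F)(F)F>>FC(F)(F)[C:5]1=[C:6](C(F)(F)F)[O:2][S:9][C:1]1(C1CC1)C1CC1`: C1-C5 and O2-C6 are new on the product side, and no connection between two labelled atoms is severed outright. The step drawn here, read from left to right, is a 1,3-dipolar cycloaddition of a sulfine (a thiocarbonyl oxide) to an alkyne.

One reactant, `C1CC1[C:1](C1CC1)=[S+:9][O-:2]`, is an overall neutral molecule drawn with separated formal charges, a positive one on S9 and a negative one on O2. C1 is the carbon of its carbon-sulfur double bond and bears two cyclopropyl groups, each a ring of three carbons attached to C1 through one of them. S9 stands between C1 and O2, and the two ends of this three-atom chain, O2 and C1, are the atoms that take up the new bonds.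

The other reactant, `FC(F)(F)[C:5]#[C:6]C(F)(F)F`, is an alkyne whose triple bond joins C5 and C6, and each of these two carbons bears one trifluoromethyl group. The molecule is symmetric as drawn, and the labels C5 and C6 mark one choice of its two equivalent ends.

In the product, `FC(F)(F)[C:5]1=[C:6](C(F)(F)F)[O:2][S:9][C:1]1(C1CC1)C1CC1`, the two alkyne carbons link the ends of the chain, closing a ring of five atoms: C1, C5, C6, O2 and S9. C1-S9 drops to a single bond, and C5-C6 drops to a double bond. C1 now carries four single bonds, to S9, to C5 and to the two cyclopropyl groups. S9 and O2 carry no formal charge in the product.

In this class two molecules become one; for both reaction energies the reactant side's energy is taken off the product side's: a difference between the separate, relaxed molecules of the two sides; everything here is at B3LYP-D3(BJ)/def2-SVP in the gas phase, the geometries and harmonic frequencies too; free energies are for ideal gases at 298.15 K, each species at 1 atm. The correction of this step is +18.0 kcal/mol: its reaction energy is -65.4 kcal/mol in electronic energy and -47.4 kcal/mol in free energy. The entropy term alone comes to +15.7 kcal/mol: the product is one molecule where two moved and turned freely, and that motion is now vibration; the remaining +2.3 kcal/mol of the correction comes from zero-point energy and thermal enthalpy. Whatever the class, over 22,021 computed steps in which two molecules become one, the largest with 28 non-hydrogen atoms, the median correction is +18.1 kcal/mol, four in five from +16.1 kcal/mol to +19.7 kcal/mol; so a step of no known class is estimated by its electronic reaction energy plus 18.1 kcal/mol, with 2.0 kcal/mol as the margin. That margin comes from the classes counted, most of them cycloadditions, and does not hold for every class: many steps that join two molecules add only about 15 kcal/mol. Counting this class alone, 679 steps give a median correction of +17.8 kcal/mol, four in five between +16.3 kcal/mol and +19.2 kcal/mol; this step's own correction lies inside that range. With the class known, add 17.8 kcal/mol to a further step's electronic reaction energy to get the one in free energy, with a margin of 1.5 kcal/mol, as far as that range reaches from the median; such a margin covers the correction alone and says nothing of how accurate either reaction energy is. Here the rule by the count of molecules yields -47.3 kcal/mol and the calculation -47.4 kcal/mol: a gap of 0.1 kcal/mol, inside that rule's margin of 2.0 kcal/mol. By the class's median, -65.4 kcal/mol plus 17.8 kcal/mol, the estimate for this step is -47.6 kcal/mol: a gap of 0.2 kcal/mol to the computed -47.4 kcal/mol, inside the class's margin of 1.5 kcal/mol; on this step the rule by the count of molecules is the closer of the two. Oxidised sulfur needs a larger basis than def2-SVP. On the same geometries the more reliable ωB97M-V/def2-TZVP gives this step an electronic reaction energy of -54.9 kcal/mol.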